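I read the drawing first. Here is the step as drawn: `C1(Nc2nc3cc[c:3]([Cl:6])nc3s2)=NC[C@]2(C3CCN(CC3)C2)N1C.c1n[n-:4]cc1>>[C@]12(C3CCN(CC3)C1)CN=C(N2C)Nc1nc2c(s1)n[c:3](-[n:4]1cccn1)cc2.[Cl-:6]`. On the left, C3 carries Cl6. One neighbour of C3 is a ring nitrogen, and the other is a ring carbon with one hydrogen. The partner is the pyrazolide. N4 bears the formal negative charge, and beside N4 stand a second ring nitrogen and a ring carbon. On the right, N4 is bonded to C3, and Cl6 stands alone as chloride. So C3-N4 forms and C3-Cl6 breaks. The remaining atoms keep their bonds as drawn.

As drawn, the step is an attack of an anionic nucleophile on an aromatic carbon that bears a halogen.

How high is the saddle point of this step? Which number do I call the barrier? What becomes of that number when the kind of energy changes, and when the zero moves? I take these one at a time.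

I fix one setting for the energies: gas-phase electronic energy is meant, counted from the isolated molecules, where nothing else is named. Both energies and geometries were obtained with the neural network potential OrbMol v2. The calculation places the saddle point at a 2.4 kcal/mol barrier, in electronic energy, above the separate molecules. One initial conformer lies behind the barrier.

Now the kind of energy. I go straight from the bare electronic energy to free energy. Treating low modes after Grimme means that each vibration's entropy lies between that of a harmonic oscillator and that of a free rotor, the softer vibration sitting closer to the rotor, while zero-point energy and enthalpy stay harmonic. Free energy (low modes treated after Grimme, 1 atm and 298 K) instead of electronic energy lifts the barrier measured from the separated molecules by 12.7 kcal/mol. The saddle point then comes out at a 15.1 kcal/mol barrier, in free energy, above the separate molecules.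

Next, the zero. Two partners offer two zeros: the molecules apart, or the pair held together as one minimum. From the complex of the two partners the electronic barrier is 13.7 kcal/mol higher than from the separated molecules. The same saddle point shows a 16.1 kcal/mol barrier, in electronic energy, above the two partners' complex. Beside it stands a 17.4 kcal/mol barrier, in free energy, above the complex of both partners.

Last, where the step leads. This step has a reaction energy of -28.9 kcal/mol, in electronic energy, from one end of the path to the other, the products lying together as one complex (a count from the complex of the reactants, not from the separate molecules). The potential stands in for ωB97M-V in def2-TZVPD. To agree with DFT on steps of this kind, the energy of the saddle point was lowered by three tenths of a kcal/mol.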